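What actually changes between these two molecules, and which atoms carry the change?

Let us start with what the drawing gives us. On the left stand `C=C[C:7]#[N+:9][O-:8]`, with a vinyl group on C7, and `C[C:3](C)=[N:2]CC#N`, with two methyl groups on C3 and a cyanomethyl group on N2; on the right stands `C=C[C:7]1=[N:9][O:8][C:3](C)(C)[N:2]1CC#N`.

The step drawn here, read from left to right, is a 1,3-dipolar cycloaddition of a nitrile oxide to an imine.

Now take the nitrile oxide atom by atom. C7 is triply bonded to N9, N9 carries a formal positive charge, and O8, bonded to N9, carries a formal negative charge. In the imine, C3 is doubly bonded to N2, and the methylene carbon on N2 bears the cyano group. Two bonds form: C7-N2 joins the nitrile carbon to the imine nitrogen, and O8-C3 joins the oxygen to the imine carbon. C7-N9 drops to a double bond. N2-C3 drops to a single bond. The product has a five-membered ring of C7, N9, O8, C3 and N2, and the formal charges on N9 and O8 are gone. N2 is now bonded to three carbons: C7, C3 and the methylene carbon.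

One level serves throughout, B3LYP-D3(BJ)/def2-SVP, and the energies are electronic; no structure was relaxed in a solvent model: each such model acts on the gas-phase geometries as they are; a barrier is counted from the separated molecules.

For this step a barrier of 4.2 kcal/mol in the gas phase stands beside one of 5.2 kcal/mol in a conductor-like polarizable continuum model of toluene: the change of medium shifts the barrier by +1.0 kcal/mol.

In the class as counted, 73 steps, the shifts centre on a median of +1.1 kcal/mol, with eight of ten inside +0.4 kcal/mol to +1.7 kcal/mol; this step belongs to those counted and lies within that span.

If a further step of this class is in question, add 1.1 kcal/mol to its barrier in the gas phase to estimate the one in the conductor-like model of toluene, in most cases within 0.7 kcal/mol, the farthest that the span runs from its median; no error of a continuum model is in that margin, only the spread of the shift; with 0.7 kcal/mol of margin on 1.1 kcal/mol, eight cases of ten share the sign of the shift, while its size runs from +0.4 kcal/mol to +1.7 kcal/mol.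

Taking this step as the case, 4.2 kcal/mol plus 1.1 kcal/mol is 5.3 kcal/mol; in the conductor-like model of toluene the calculation finds 5.2 kcal/mol; the two lie 0.1 kcal/mol apart, inside the margin; the barrier in the gas phase, left as it is, lies 1.0 kcal/mol from the value computed in the conductor-like model of toluene.

How often such an estimate holds was counted on some computed cases of the class; for further cases it may hold less often.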